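Exam question: how high is the barrier of this step, and which kind of energy and which starting point does that height depend on?

In the step `C1CC[CH:3]=[N+:8]([O-:6])C1.COC[C:2]#[C:7]C>>COC[C:2]1=[C:7](C)[C@H:3]2CCCC[N:8]2[O:6]1`, C3 carries one hydrogen and belongs to a six-membered ring that also holds N8. C3 is double-bonded to N8, which has a formal positive charge and bears O6 with a formal negative charge. On the alkyne, C2 bears a methoxymethyl group and C7 bears a methyl group. C3-C7 and O6-C2 form as new bonds, C3-N8 drops to a single bond, C2-C7 drops to a double bond, and a five-membered ring closes through C3, N8, O6, C2 and C7.

The step drawn here, read from left to right, is a 1,3-dipolar cycloaddition of a nitrone to an alkyne.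

From the structures one would expect neither substituent to activate the alkyne strongly. The forecaster expected the methyl group on C7 to hinder the approach to C3. A disubstituted alkyne should react more slowly than a terminal one. The forecaster concluded that the barrier should sit above that of a simple nitrone with a terminal alkyne. The forecaster judged that the two new sigma bonds should make the step strongly exothermic. The forecaster thought that a five-membered ring fused to a flexible six-membered ring should cost little.

For the height itself, what follows is electronic energy at ωB97M-V/def2-TZVP on geometries from B3LYP-D3(BJ)/def2-SVP in the gas phase, with each barrier counted from the separated molecules, wherever nothing else is named. Counted that way, the step has a 10.1 kcal/mol barrier in electronic energy above the separated molecules at ωB97M-V/def2-TZVP//B3LYP-D3(BJ)/def2-SVP in the gas phase. The blind forecast of 19.0 kcal/mol for the barrier in electronic energy above the separated molecules at ωB97M-V/def2-TZVP//B3LYP-D3(BJ)/def2-SVP in the gas phase lies 8.9 kcal/mol over the calculated value.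

The answer now moves through the kinds of energy. The first correction gives an 11.4 kcal/mol barrier in electronic energy with zero-point energy above the separated molecules at ωB97M-V/def2-TZVP//B3LYP-D3(BJ)/def2-SVP in the gas phase. Next comes a 10.7 kcal/mol barrier in enthalpy above the separated molecules at ωB97M-V/def2-TZVP//B3LYP-D3(BJ)/def2-SVP in the gas phase. The move to free energy brings a 26.1 kcal/mol barrier in free energy (harmonic, 1 atm) above the separated molecules at ωB97M-V/def2-TZVP//B3LYP-D3(BJ)/def2-SVP in the gas phase. A separate treatment of the low modes gives a 25.9 kcal/mol barrier in free energy (low modes after Grimme, 1 atm) above the separated molecules at ωB97M-V/def2-TZVP//B3LYP-D3(BJ)/def2-SVP in the gas phase.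

A standard state names the reference at which every species in a free energy is counted, and for dissolved species that reference is a fixed concentration in place of a fixed gas pressure. Changing that reference gives a 24.2 kcal/mol barrier in free energy (harmonic, 1 M) above the separated molecules at ωB97M-V/def2-TZVP//B3LYP-D3(BJ)/def2-SVP in the gas phase. With both choices made, the saddle point has a 24.0 kcal/mol barrier in free energy (low modes after Grimme, 1 M) above the separated molecules at ωB97M-V/def2-TZVP//B3LYP-D3(BJ)/def2-SVP in the gas phase.

The starting point is the remaining choice, since the two partners can first form a complex. From that complex, the calculation gives a 16.0 kcal/mol barrier in electronic energy above the complex of the two partners at ωB97M-V/def2-TZVP//B3LYP-D3(BJ)/def2-SVP in the gas phase. The same zero, with the last kind of free energy, yields an 18.6 kcal/mol barrier in free energy (low modes after Grimme, 1 M) above the complex of the two partners at ωB97M-V/def2-TZVP//B3LYP-D3(BJ)/def2-SVP in the gas phase. Counted from the complex of the two partners the barrier in electronic energy at B3LYP-D3(BJ)/def2-SVP in the gas phase is 8.0 kcal/mol higher than counted from the separated molecules. One caution: in a basis of this size each partner borrows the other's basis functions once the two are close, which lowers the complex and the transition state by a few kcal/mol against the separated molecules (basis-set superposition).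

The step ends with a -49.5 kcal/mol reaction energy in electronic energy between the separate, relaxed molecules of the two sides at ωB97M-V/def2-TZVP//B3LYP-D3(BJ)/def2-SVP in the gas phase. The path has a -43.6 kcal/mol reaction energy in electronic energy between the minima at the two ends of the path at ωB97M-V/def2-TZVP//B3LYP-D3(BJ)/def2-SVP in the gas phase. The geometry calculation has a -40.7 kcal/mol reaction energy in electronic energy between the minima at the two ends of the path at B3LYP-D3(BJ)/def2-SVP in the gas phase. On the energy balance, the blind forecast of -40.0 kcal/mol for the reaction energy in electronic energy between the separate, relaxed molecules of the two sides at ωB97M-V/def2-TZVP//B3LYP-D3(BJ)/def2-SVP in the gas phase lies 9.5 kcal/mol over the calculated value.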